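Start with what sits on and next to the reacting atoms in the drawing: `Cl[C:1](=[CH2:7])[CH:9]=[O:6].C1C[CH:3]=[CH:5]O1>>Cl[C:1]1=[CH:9][O:6][C@H:3]2CCO[C@H:5]2[CH2:7]1`. As drawn, from left to right, this step is a hetero-Diels-Alder reaction of a heterodiene with an alkene.

On the left stands `[CH2:7]=[C:1](Cl)[CH:9]=[O:6]`, an aldehyde of three carbons. C9 is the aldehyde carbon, double-bonded to O6 and joined to C1. C1 carries a chlorine and is double-bonded to the methylene end C7. The atoms C7, C1, C9 and O6 make up the heterodiene. The alkene is `[CH:3]1=[CH:5]OCC1`, a five-membered ring with one oxygen and the double bond C5-C3. Each of these two alkene carbons carries one hydrogen; C5 is bonded directly to the ring oxygen, and C3 to a ring methylene. On the right stands `Cl[C:1]1=[CH:9][O:6][C@H:3]2CCO[C@H:5]2[CH2:7]1`, where a new six-membered ring containing O6 is fused to the five-membered ring along C5-C3. Two bonds are new: C7-C5 forms, and O6-C3 forms. C7-C1 drops to a single bond, C9-O6 drops to a single bond, and C5-C3 drops to a single bond. C1-C9 rises to a double bond. In the product, C3 and C5 are stereocentres, each bonded to one oxygen.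

The comparison is of electronic energies in the gas phase; by reaction energy is meant the difference between the separate, relaxed molecules of the two sides; both levels are run on one set of geometries, from B3LYP-D3(BJ)/def2-SVP. The reaction energy of this step is -31.8 kcal/mol at B3LYP-D3(BJ)/def2-SVP, -25.3 kcal/mol at B3LYP-D3(BJ)/def2-TZVP, a shift of +6.5 kcal/mol. Within the class, over 174 counted steps, the shift has its median at +7.1 kcal/mol; +6.6 kcal/mol to +7.9 kcal/mol holds eight of ten; this step is among those counted and lies under that span. For a further step in this class, add 7.1 kcal/mol to its reaction energy at B3LYP-D3(BJ)/def2-SVP to estimate the one at B3LYP-D3(BJ)/def2-TZVP; 0.8 kcal/mol is the margin, that span's farthest reach from its median; what the margin covers is the shift's spread among the counted steps, not the error of either level. This step by the rule: -31.8 kcal/mol plus 7.1 kcal/mol comes to -24.7 kcal/mol; the value computed at B3LYP-D3(BJ)/def2-TZVP is -25.3 kcal/mol, a gap of 0.6 kcal/mol, inside the margin; a step beyond the span's end nearer the median can still lie inside the margin, which is the span's longer side.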